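Reading the drawing before any numbers: `O=c1c2[c:6]([Cl:7])ccn2nc(n1-c1ccccc1)[C@H]1N(c2nc(N)ncc2C(=O)C2CC2)CC1.c1[n-:1]ccc1>>n1n2cc[c:6](-[n:1]3cccc3)c2c(=O)n(-c2ccccc2)c1[C@H]1N(c2nc(ncc2C(=O)C2CC2)N)CC1.[Cl-:7]`. C6 carries Cl7. One ring neighbour of C6 is a carbon bearing hydrogen; the other is a ring-fusion carbon, and that carbon is bonded to the carbon of the ring carbonyl group. The phenyl group stands on a ring nitrogen next to that carbonyl carbon. The azetidine ring, the aminopyrimidine and the cyclopropyl ketone all hang from the carbon on the far side of that nitrogen, and none of them is bonded to C6. The pyrrolide is a five-membered ring. Its formal negative charge stands on N1, between two ring carbons. From left to right, C6-N1 forms and C6-Cl7 breaks.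

The change drawn is an attack by an anionic nucleophile on a halogen-bearing aromatic carbon.

How high is the barrier of this step? What becomes of that number in another kind of energy? And what becomes of it if the count begins somewhere else?

For these notes, gas-phase electronic energy is meant, measured from the separate molecules, unless said otherwise. The origin of both energies and geometries is a neural network potential named OrbMol v2.

The calculation gives the step a barrier that comes to 3.2 kcal/mol in electronic energy above the separated molecules. The path began from one starting conformer.

Now the kind of energy, and the next one to place is free energy with low modes after Grimme. That treatment takes each vibration as lying between an oscillator and a free rotor, nearer the rotor the softer the vibration. The barrier measured from the separated molecules climbs by 13.5 kcal/mol when free energy (low modes treated after Grimme, 298 K, 1 atm) replaces electronic energy. The computed step then carries a barrier that comes to 16.7 kcal/mol in free energy above the separate molecules.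

From where is the barrier counted: from the isolated molecules, or from the substrate and the pyrrolide held as one bound pair? For the same saddle point the calculation also has a barrier that comes to 31.9 kcal/mol in electronic energy above the partners' complex. Counting from the two partners' complex instead of the isolated molecules adds 28.7 kcal/mol to the electronic barrier. The free-energy counterpart is a barrier that comes to 31.6 kcal/mol in free energy above the two partners' complex.

Where does the step lead? The step has a reaction energy of -27.7 kcal/mol in electronic energy between the minima at either end, with the products together as one complex (a count from the complex of the reactants, not from the separate molecules). The potential was fitted to ωB97M-V/def2-TZVPD. The energy of the saddle point was lowered by three tenths of a kcal/mol, a correction fitted to DFT on related steps.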